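`c1ccc([CH:6]=[N+:8]=[N-:5])cc1.C[C:3]#[C:1]c1ccoc1`

Let us start with what stands on the board. On one side we have `C[C:3]#[C:1]c1ccoc1`, an alkyne with a methyl group on C3 and a furan ring on C1. On the other side we have a diazo compound, and here the two members part ways. In the phenyl member C6 carries a phenyl ring, `c1ccc([CH:6]=[N+:8]=[N-:5])cc1`, and in the methoxycarbonyl member it carries an ester group, `COC(=O)[CH:6]=[N+:8]=[N-:5]`. Everything else stays as it is.

The reaction as drawn is `c1ccc([CH:6]=[N+:8]=[N-:5])cc1.C[C:3]#[C:1]c1ccoc1>>C[C:3]1=[C:1](c2ccoc2)[N:5]=[N:8][C@H:6]1c1ccccc1`. Two bonds form, C6-C3 and N5-C1, so a ring of five atoms closes. The group we vary sits directly on C6, an atom that gains a bond.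

What would one guess from these structures alone? The forecaster reasoned that the methyl group and the furan ring would push electron density into the triple bond. It reasoned that the methoxycarbonyl group would pull the empty frontier orbital of the diazo partner down, while a phenyl ring would leave that orbital relatively high. The forecaster expected a smaller orbital gap for the methoxycarbonyl member, and it concluded that this member would have the lower barrier. It also guessed a figure for the gap between the two barriers.

Unless something else is named, an energy here is an electronic energy at ωB97M-V/def2-TZVP on geometries from B3LYP-D3(BJ)/def2-SVP in the gas phase and a barrier is counted from the separated molecules. The blind forecast that the methoxycarbonyl member would have the lower barrier does not hold: the barrier in electronic energy above the separated molecules at ωB97M-V/def2-TZVP//B3LYP-D3(BJ)/def2-SVP in the gas phase for the phenyl member, 18.4 kcal/mol, is lower than that for the methoxycarbonyl member, 21.6 kcal/mol. On the size of the gap, the blind forecast of 2.0 kcal/mol for the gap by which the methoxycarbonyl member would lie below the other, both barriers taken in electronic energy above the separated molecules at ωB97M-V/def2-TZVP//B3LYP-D3(BJ)/def2-SVP in the gas phase, came out 5.2 kcal/mol too large. Going from one member to the other, the barrier in electronic energy above the separated molecules at ωB97M-V/def2-TZVP//B3LYP-D3(BJ)/def2-SVP in the gas phase of the methoxycarbonyl member lies 3.2 kcal/mol above that of the phenyl member.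

Now we look at the two saddle points, where the reacting atoms form a ring of five atoms. The group stands on C6. The bond to ask about is C6-C3, with N5-C1 at the other end of the diazo unit. The phenyl member shows 2.26 Å for C6-C3 and 2.29 Å for N5-C1 at the transition state of the phenyl member, and the methoxycarbonyl member shows 2.26 Å for C6-C3 and 2.25 Å for N5-C1 at the transition state of the methoxycarbonyl member. The bond orders are of Wiberg's kind, in the IAO basis, at B3LYP-D3(BJ)/def2-SVP. The two members are about the same in the C6-C3 distance, the share of its change in bond order that C6-C3 has made and the share of its change in bond order that N5-C1 has made, all at the transition state.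

Now N5-C1 on its own. N5-C1 at the transition state of the methoxycarbonyl member, 2.25 Å, is shorter than that bond at the transition state of the phenyl member, 2.29 Å. As for the position on the path, the transition state is early in both members.

At the end of the path stand the two rings, `CC1=C(c2ccoc2)N=N[C@H]1c1ccccc1` and `COC(=O)[C@@H]1N=NC(c2ccoc2)=C1C`. The reaction energy in electronic energy between the separate, relaxed molecules of the two sides at ωB97M-V/def2-TZVP//B3LYP-D3(BJ)/def2-SVP in the gas phase for the methoxycarbonyl member, -47.9 kcal/mol, is higher than that for the phenyl member, -53.0 kcal/mol.

Our final line on the board is a second pair of barriers: the barrier in electronic energy above the separated molecules at B3LYP-D3(BJ)/def2-SVP in the gas phase for the methoxycarbonyl member, 17.3 kcal/mol, is higher than that for the phenyl member, 15.0 kcal/mol.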